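Bonds to sort out in `[CH:7]#[N+:4][CH2-:9].C[C:3]([N+](=O)[O-])=[CH2:8]>>C[C@:3]1([N+](=O)[O-])[CH:7]=[N:4][CH2:9][CH2:8]1`: C7-C3 and C9-C8 have to be made, and nothing breaks outright. As drawn, from left to right, this step is a 1,3-dipolar cycloaddition of a nitrile ylide to an alkene. Note to self, ylide first. `[CH:7]#[N+:4][CH2-:9]` is a chain of three heavy atoms: C7, N4 and C9. C7 is the terminal carbon, with one hydrogen and a triple bond to N4. N4 bears the formal positive charge and has a single bond to C9. C9 bears the formal negative charge and two hydrogens. Beyond those hydrogens, the ylide has no substituent at either end. Now the alkene, `[CH2:8]=[C:3](C)[N+](=O)[O-]`. Its double bond runs between C3 and C8. C8 is the methylene end, with two hydrogens. C3 is the substituted end: it bears a methyl group and a nitro group, attached through the nitro nitrogen. The labels pair the ends like this: C7 goes to C3, the substituted end, and C9 goes to C8, the methylene end. C3-C8 drops to a single bond. The carbon-nitrogen triple bond of the ylide ends up as a double bond. The product, `C[C@:3]1([N+](=O)[O-])[CH:7]=[N:4][CH2:9][CH2:8]1`, has one new thing in it: a five-membered ring, running C3, C7, N4, C9, C8. C3 now bears its methyl and nitro groups as a ring carbon, drawn with one definite configuration. C7 has its hydrogen and the double bond to N4, and N4 and C9 carry no formal charge. C9 and C8 are ring methylene groups.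
Geometries from B3LYP-D3(BJ)/def2-SVP; on them electronic energies in the gas phase, barriers from the complex of the two partners. The two molecules first bind to a complex that lies 6.7 kcal/mol below them at B3LYP-D3(BJ)/def2-SVP; the saddle point lies above that complex and 0.7 kcal/mol below the separated molecules: hence the barriers here count from the complex. One caution: in a basis of this size each partner borrows the other's basis functions once the two are close, which lowers the complex and the transition state by a few kcal/mol against the separated molecules (basis-set superposition). This step's barrier is 6.0 kcal/mol at B3LYP-D3(BJ)/def2-SVP and 7.6 kcal/mol at ωB97M-V/def2-TZVP: it moves by +1.6 kcal/mol. In its class, 193 steps computed alike, the same change comes to +1.3 kcal/mol in the median and to between +0.5 kcal/mol and +1.9 kcal/mol in eight of ten: this step lies inside that span. A next step of this class computed alike: its barrier at B3LYP-D3(BJ)/def2-SVP plus the class's median, give or take 0.8 kcal/mol, is what to expect at ωB97M-V/def2-TZVP: it held in eight of ten or more of these steps. This step's own sum, 7.3 kcal/mol, misses its barrier at ωB97M-V/def2-TZVP by 0.3 kcal/mol: within the allowance; taken as it is, the barrier at B3LYP-D3(BJ)/def2-SVP misses that at ωB97M-V/def2-TZVP by 1.6 kcal/mol; this step is itself among the 193 steps counted.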